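`C=[C:4](/[C:9](N)=[CH:8]\C)[CH:5](O)[NH2:6]`

As drawn, C5 carries a hydroxyl group, a hydrogen and the amino nitrogen N6, C9 carries a second amino group, C8 a methyl group and a hydrogen, and C4 a methylene end: `C=[C:4](/[C:9](N)=[CH:8]\C)[CH:5](O)[NH2:6]>>[H]/[N:6]=[CH:5]\O.C=[C:4]=[C:9](N)[CH2:8]C`. In this step, as in every member of its class, a carbon-hydrogen bond forms, a carbon-carbon bond breaks, a hydrogen-nitrogen bond breaks, a carbon-carbon single bond becomes a double bond, a carbon-nitrogen single bond becomes a double bond and a carbon-carbon double bond becomes a single bond; the members are steps that start from one molecule, all from two public data sets and recomputed here. The class takes in which changing bonds share an atom and leaves out all else in a structure; in size the members go up to 10 non-hydrogen atoms.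

The reactant is an open chain with two carbon-carbon double bonds, one from C4 to its methylene carbon and one from C9 to C8, linked through the single bond C9-C4. C5 is attached to C4, and H6 is one of the two hydrogens on N6. The N6-H6 bond breaks and C8-H6 forms. C5-C4 breaks, which splits the one molecule into two. C5-N6 rises to a double bond, C9-C4 rises to a double bond, and C9-C8 drops to a single bond. At the saddle point, H6, N6, C5, C4, C9 and C8 form a ring of six atoms. One product has C5 doubly bonded to N6, with the hydroxyl group and a hydrogen on C5 and one hydrogen on N6. The other is an allene: C4 now bears two double bonds, to its methylene carbon and to C9, and C8 now bears two hydrogens and the methyl group.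

The two barriers are taken from the minimum at the reactant end of the path; one level serves throughout, B3LYP-D3(BJ)/def2-SVP in the gas phase, for geometries and harmonic frequencies too; in this class one molecule passes through the saddle point. The energy that vibrations keep at absolute zero, the zero-point energy, differs between starting point and saddle point: that difference is added to the electronic barrier. For this step the calculation gives 51.2 kcal/mol in electronic energy and 47.8 kcal/mol with zero-point energy: its correction is -3.4 kcal/mol. The class is counted over 44 steps: their median correction is -4.6 kcal/mol, and four in five of them fall between -5.4 kcal/mol and -3.5 kcal/mol; the step told here lies over that range. With 4.6 kcal/mol taken off, the electronic barrier met the barrier with zero-point energy within 1.1 kcal/mol in at least four of five counted steps; the same serves for a further step of the class. Here: 51.2 kcal/mol less 4.6 kcal/mol leaves 46.6 kcal/mol, against 47.8 kcal/mol computed: 1.2 kcal/mol apart, outside the margin.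

How often such an estimate holds was counted on some computed cases of the class; for further cases it may hold less often.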